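Notes to self on the cycloaddition `Br[C:2]#[N+:5][O-:9].CC(=O)[C:6]1=[CH:4]C(=O)C=CC1=O>>CC(=O)[C@:6]12C(=O)C=CC(=O)[C@H:4]1[C:2](Br)=[N:5][O:9]2`. Start with what sits where. In the nitrile oxide `[O-:9][N+:5]#[C:2]Br`, C2 carries the bromine and is joined to N5, which bears the formal positive charge; O9 bears the negative one. In the quinone `CC(=O)[C:6]1=[CH:4]C(=O)C=CC1=O`, C6 carries the acetyl group and sits next to one ring carbonyl, while C4 carries a hydrogen and sits next to the other ring carbonyl. Two bonds form: C2-C4 forms and O9-C6 forms. The reacting atoms make a ring of five atoms at the transition state, and a carbonyl group conjugated with the reacting double bond lies s-cis to that bond. The product `CC(=O)[C@@]12ON=C(Br)[C@@H]1C(=O)C=CC2=O` has the new isoxazoline ring fused to the six-membered dione.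

The forecaster reasoned that the carbonyl-flanked double bond should take up the dipole readily. It reasoned that the acetyl group on C6 would put bulk near the closing oxygen-carbon bond, and that the acetyl group would give up conjugation, so the climb was expected to sit a bit above the simplest cases. For the reaction energy the forecaster argued that trading two pi bonds for two sigma bonds should pay well, but that the quinone would give up its extended conjugation and so hand back part of the gain.

Convention before any energy: the level is ωB97M-V/def2-TZVP//B3LYP-D3(BJ)/def2-SVP in the gas phase and the energies are given in electronic energy, unless something else is named; a barrier is counted from the separated molecules. For this saddle point the calculation gives a barrier in electronic energy above the separated molecules at ωB97M-V/def2-TZVP//B3LYP-D3(BJ)/def2-SVP in the gas phase that comes to 3.3 kcal/mol. The blind forecast of 12.0 kcal/mol for the barrier in electronic energy above the separated molecules at ωB97M-V/def2-TZVP//B3LYP-D3(BJ)/def2-SVP in the gas phase came out 8.7 kcal/mol too high. For the whole step there is a reaction energy of -50.8 kcal/mol in electronic energy between the separate, relaxed molecules of the two sides at ωB97M-V/def2-TZVP//B3LYP-D3(BJ)/def2-SVP in the gas phase. On the energy of the step: the blind forecast of -33.0 kcal/mol for the reaction energy in electronic energy between the separate, relaxed molecules of the two sides at ωB97M-V/def2-TZVP//B3LYP-D3(BJ)/def2-SVP in the gas phase came out 17.8 kcal/mol too high.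

Now the starting point of the count. The two partners form a complex, and from there the same saddle point has a barrier in electronic energy above the complex of the two partners at ωB97M-V/def2-TZVP//B3LYP-D3(BJ)/def2-SVP in the gas phase that comes to 10.9 kcal/mol. At the geometry's own level, counted from the complex of the two partners the barrier in electronic energy at B3LYP-D3(BJ)/def2-SVP in the gas phase is 9.6 kcal/mol higher than counted from the separated molecules. The depth of the complex is no sharp number here: in a double-zeta basis close partners borrow each other's basis functions, and that lowers both the complex and the transition state by a few kcal/mol against the separated molecules.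

Next the level, same geometries throughout: keeping the structures of the saddle point and of the minima on both sides as B3LYP-D3(BJ)/def2-SVP gave them, the barrier in electronic energy above the separated molecules in the gas phase is -1.9 kcal/mol at B3LYP-D3(BJ)/def2-SVP, 1.0 kcal/mol at B3LYP-D3(BJ)/def2-TZVP, 3.3 kcal/mol at ωB97X-D/def2-SVP, 6.5 kcal/mol at ωB97X-D/def2-TZVP and 3.3 kcal/mol at ωB97M-V/def2-TZVP. As shifts: set against B3LYP-D3(BJ)/def2-SVP, B3LYP-D3(BJ)/def2-TZVP//B3LYP-D3(BJ)/def2-SVP raises the barrier, counted from the separated molecules, by 2.9 kcal/mol, both in electronic energy in the gas phase. Changing the functional, set against B3LYP-D3(BJ)/def2-SVP, ωB97X-D/def2-SVP//B3LYP-D3(BJ)/def2-SVP raises the barrier, counted from the separated molecules, by 5.2 kcal/mol, both in electronic energy in the gas phase. Changing both, set against B3LYP-D3(BJ)/def2-SVP, ωB97X-D/def2-TZVP//B3LYP-D3(BJ)/def2-SVP raises the barrier, counted from the separated molecules, by 8.4 kcal/mol, both in electronic energy in the gas phase.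

Solvent models come at the end: going from the gas phase to the SMD (solvation model based on density) continuum model of acetonitrile at B3LYP-D3(BJ)/def2-SVP, in electronic energy, raises the barrier, counted from the separated molecules, by 2.0 kcal/mol. For toluene, going from the gas phase to the SMD (solvation model based on density) continuum model of toluene at B3LYP-D3(BJ)/def2-SVP, in electronic energy, raises the barrier, counted from the separated molecules, by 1.8 kcal/mol.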